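As drawn, `COC[C:5]#[N+:9][CH2-:1].CCN(C)[C:7]#[N:8]>>CCN(C)[C:7]1=[N:8][CH2:1][N:9]=[C:5]1COC` places a methoxymethyl group on C5, the carbon triple-bonded to the positively charged N9, and N9 in turn holds the negatively charged methylene carbon C1. On the other partner, C7 of the cyano group carries a nitrogen with an ethyl and a methyl group, and N8 is the terminal atom. Two new bonds are drawn: C5-C7 forms and C1-N8 forms. C7-N8 and C5-N9 each stand as a triple bond on the left of the arrow and as a double bond on the right. The product holds a five-membered ring. The step drawn here, read from left to right, is a 1,3-dipolar cycloaddition of a nitrile ylide to a cyano group.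

How high is the barrier of this step, and how many numbers can one saddle point carry? Which kind of energy stands behind each number, and how far does each sit from the bare electronic value? Energies are given in electronic energy at ωB97M-V/def2-TZVP//B3LYP-D3(BJ)/def2-SVP in the gas phase and a barrier is counted from the separated molecules, unless something else is named. On that footing the calculation finds a barrier of 8.3 kcal/mol at ωB97M-V/def2-TZVP//B3LYP-D3(BJ)/def2-SVP in the gas phase, in electronic energy, above the separated molecules.

What do the vibrations make of this number? The next kind of energy brings a barrier of 9.6 kcal/mol at ωB97M-V/def2-TZVP//B3LYP-D3(BJ)/def2-SVP in the gas phase, in electronic energy with zero-point energy, above the separated molecules. The barrier, counted from the separated molecules, rises by 1.3 kcal/mol when electronic energy with zero-point energy takes the place of electronic energy at B3LYP-D3(BJ)/def2-SVP in the gas phase. Enthalpy gives a barrier of 9.1 kcal/mol at ωB97M-V/def2-TZVP//B3LYP-D3(BJ)/def2-SVP in the gas phase, in enthalpy, above the separated molecules. The barrier, counted from the separated molecules, moves by 0.8 kcal/mol when enthalpy takes the place of electronic energy at B3LYP-D3(BJ)/def2-SVP in the gas phase: the two values count as about the same.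

And the free energy? Here the computed value is a barrier of 22.3 kcal/mol at ωB97M-V/def2-TZVP//B3LYP-D3(BJ)/def2-SVP in the gas phase, in free energy (harmonic, 1 atm), above the separated molecules. The barrier, counted from the separated molecules, rises by 14.0 kcal/mol when free energy (harmonic, 1 atm) takes the place of electronic energy at B3LYP-D3(BJ)/def2-SVP in the gas phase.

The treatment of low modes after Grimme gives each vibration an entropy between that of a harmonic oscillator and that of a free rotor, closer to the rotor the softer the vibration, while zero-point energy and enthalpy stay harmonic. With this treatment the saddle point carries a barrier of 23.1 kcal/mol at ωB97M-V/def2-TZVP//B3LYP-D3(BJ)/def2-SVP in the gas phase, in free energy (low modes after Grimme, 1 atm), above the separated molecules.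

The last choice is the standard state. The harmonic treatment then gives a barrier of 20.4 kcal/mol at ωB97M-V/def2-TZVP//B3LYP-D3(BJ)/def2-SVP in the gas phase, in free energy (harmonic, 1 M), above the separated molecules. The treatment after Grimme gives a barrier of 21.2 kcal/mol at ωB97M-V/def2-TZVP//B3LYP-D3(BJ)/def2-SVP in the gas phase, in free energy (low modes after Grimme, 1 M), above the separated molecules.

Where does the step lead? The ring closure has a -59.0 kcal/mol reaction energy at B3LYP-D3(BJ)/def2-SVP in the gas phase, in electronic energy, between the minima at the two ends of the path. The same path shows a -63.9 kcal/mol reaction energy at ωB97M-V/def2-TZVP//B3LYP-D3(BJ)/def2-SVP in the gas phase, in electronic energy, between the minima at the two ends of the path.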